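Question: how does the double hydrogen transfer in `[H]/N=C/CC(C)CN` run along its path, where does the transition state lie, and how high is the barrier?

Start from the structures as drawn, with labels `[H]/[N:8]=[CH:5]/CC(C)[CH2:9][NH2:4]`. At one end of the chain, N8 is doubly bonded to C5, and each of these two atoms carries one hydrogen. At the other end, C9 is a methylene carbon that bears the primary amine nitrogen N4. Between C5 and C9 stand a methylene group and a carbon that carries the methyl group, and this methyl-bearing carbon is the direct neighbour of C9. In the product `[H]/[N:4]=[CH:9]/C(C)C[CH2:5][NH2:8]` the two ends have swapped their roles. C5-H9 forms and N8-H4 forms, while C9-H9 breaks and N4-H4 breaks. C9-N4 rises to a double bond, and C5-N8 drops to a single bond. The reacting atoms H9, C5, N8, H4, N4 and C9 form a ring of six atoms at the transition state.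

What would one expect from the structures alone? The forecaster reasoned that the two hydrogen motions differ in character. It thought of the passage of H4 between the two nitrogen atoms as an easy proton transfer, which should run ahead of the carbon part. The forecaster argued that C5 would then be an electrophilic carbon, and that H9 would slide onto it as a hydride. The path was therefore expected to pass over one transition state but in two stages, with the proton motion expected to come before the shift between the carbons. The forecaster judged that a hydride transfer between carbons would be demanding, and that the gas phase would offer no relief for the separated charge, so it expected a high barrier. The forecaster thought that reactant and product should be close in energy, so that the transition state should sit midway.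

Now the calculation. Two conventions apply: unless something else is named, an energy here is an electronic energy at B3LYP-D3(BJ)/def2-SVP in the gas phase, and a barrier is counted from the minimum at the reactant end of the path, and bond orders are Wiberg bond orders in the IAO basis.

The place to look at is the top of the path, where both hydrogens stand between their old and new partners: 55% into the stretch of the path in which the bonds change, the electronic energy at B3LYP-D3(BJ)/def2-SVP in the gas phase stands at 44.7 kcal/mol above the minimum at the reactant end of the path; C5-H9 is 1.49 Å long (bond order 0.38), N8-H4 is 1.20 Å long (0.55), C9-H9 is 1.34 Å long (0.52), N4-H4 is 1.39 Å long (0.37). As for its position, the blind forecast that the transition state would be central holds: judged by how far the bond changes have come, the transition state is central. The climb from the reactant end amounts to a barrier in electronic energy above the minimum at the reactant end of the path at B3LYP-D3(BJ)/def2-SVP in the gas phase that comes to 44.7 kcal/mol. A single-point energy on the same geometry yields a barrier in electronic energy above the minimum at the reactant end of the path at ωB97M-V/def2-TZVP//B3LYP-D3(BJ)/def2-SVP in the gas phase that comes to 51.1 kcal/mol. On the height, the blind forecast of 37.0 kcal/mol for the barrier in electronic energy above the minimum at the reactant end of the path at B3LYP-D3(BJ)/def2-SVP in the gas phase came out 7.7 kcal/mol too low.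

Do the bonds change one after the other? The blind forecast that N4-H4 would change before C5-H9 along the path has the numbers leaning in its favour: at the transition state they put the breaking of N4-H4 ahead of the forming of C5-H9, though not by enough on every measure for a firm call. For the nitrogen pair, N4-H4 and N8-H4 are about equally far along at the transition state, and for the carbon pair, C9-H9 and C5-H9 are about equally far along at the transition state. Regarding the shape of the path, the blind forecast that the path would run in two stages does not hold: the path has a single stage.

What remains is the product end, where H9 and H4 can be checked against their new partners C5 and N8: 96% into the stretch of the path in which the bonds change, the electronic energy at B3LYP-D3(BJ)/def2-SVP in the gas phase stands at 17.4 kcal/mol above the minimum at the reactant end of the path; C5-H9 is 1.13 Å long (bond order 0.89), N8-H4 is 1.02 Å long (0.83), C9-H9 is 1.98 Å long (0.04), N4-H4 is 1.77 Å long (0.09).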